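`CC[C:5](C)=[N+:2]=[N-:4].c1coc([C:7]#[CH:3])n1`

We have one position to vary here, the group on C5, and four groups to try there: ethyl, phenyl, methoxycarbonyl and acetyl. Let us put the ethyl case on the board as the reaction is drawn: `CC[C:5](C)=[N+:2]=[N-:4].c1coc([C:7]#[CH:3])n1>>CC[C@:5]1(C)[N:2]=[N:4][C:7](c2ncco2)=[CH:3]1`. The molecule that carries the varied group is `CCC(C)=[N+]=[N-]` in this case, and `CC(=[N+]=[N-])c1ccccc1`, `COC(=O)C(C)=[N+]=[N-]` and `CC(=O)C(C)=[N+]=[N-]` in the other three. The partner, `C#Cc1ncco1`, stays the same in all four.

What do the four share? In each, two new bonds form, C5-C3 and N4-C7, and at the transition state the reacting atoms make a ring of five atoms: C5, N2, N4, C7 and C3. C3 is the terminal carbon of the triple bond, and C7 is the carbon that bears the ring of the partner. N4 is the terminal nitrogen. As drawn, C5-N2 drops to a single bond, and C3-C7, a triple bond on the left, ends as a double bond on the right. C5 ends up as a ring carbon with four single bonds.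

Where does the variation sit? Directly on C5, one of the reacting atoms, which carries a methyl group in every member as well. If we read off the atom attached to C5, the four fall into three kinds. In the ethyl member it is a saturated carbon, in the phenyl member a carbon of a six-membered ring, and in the methoxycarbonyl and acetyl members a carbonyl carbon. Those two differ on the other side of that carbonyl carbon, with a methoxy group in one and a methyl group in the other. Both of their transition states are s-trans, with the carbonyl oxygen on the side of its bond to C5 away from the double bond C5-N2.

Three questions stand open. How high is each barrier? What does each saddle point look like? And which other quantity changes from member to member along with the barrier?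

For the energies, unless something else is named, an energy here is an electronic energy at ωB97M-V/def2-TZVP on geometries from B3LYP-D3(BJ)/def2-SVP in the gas phase and a barrier is counted from the separated molecules. How high, then, does each member climb? In the calculation, in rising order of the barrier in electronic energy above the separated molecules at ωB97M-V/def2-TZVP//B3LYP-D3(BJ)/def2-SVP in the gas phase: the ethyl member, 8.5 kcal/mol; the phenyl member, 12.2 kcal/mol; the acetyl member, 14.4 kcal/mol, and the methoxycarbonyl member, 15.2 kcal/mol, about the same. Seen as one span, the series covers a range of 6.7 kcal/mol between the lowest and the highest value of the barrier in electronic energy above the separated molecules at ωB97M-V/def2-TZVP//B3LYP-D3(BJ)/def2-SVP in the gas phase in the series.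

Now to the saddle points themselves. For our talk of how far a bond has come, by bond order is meant the Wiberg bond order in the IAO basis, at B3LYP-D3(BJ)/def2-SVP. Where on the path do these saddle points stand? The transition state is early in all four members. Let us take the ethyl group on C5 and look closely. The optimised structure has C5-C3 at 2.17 Å at the transition state of the ethyl member. At that point C5-C3 stands at 32% of its change in bond order, and N4-C7 stands at 16% of its change in bond order. Which of the two new bonds has come further here? At the transition state of the ethyl member, C5-C3 is further along than N4-C7.

Now we bring in the phenyl group: C5-C3 stands at 33% of its change in bond order at the transition state of the phenyl member, and N4-C7 stands at 20% of its change in bond order. The methoxycarbonyl and acetyl groups we take with both forming bonds at once: the two forming bonds have made 27% of their change in bond order on average at the transition state of the methoxycarbonyl member, and the two forming bonds have made 27% of their change in bond order on average at the transition state of the acetyl member. How evenly do the two bonds change? One number per member can say that, and the ethyl group on C5 comes with a synchronicity of 0.67 at the transition state of the ethyl member. The other three groups come with a synchronicity of 0.75 at the transition state of the phenyl member, a synchronicity of 0.80 at the transition state of the methoxycarbonyl member and a synchronicity of 0.80 at the transition state of the acetyl member.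

One quantity remains for us to ask about, the energy between the two sides of the drawn reaction. We write it under the climbs: in rising order of the reaction energy in electronic energy between the separate, relaxed molecules of the two sides at ωB97M-V/def2-TZVP//B3LYP-D3(BJ)/def2-SVP in the gas phase: the ethyl member, -63.3 kcal/mol; the phenyl member, -56.0 kcal/mol; the acetyl member, -52.3 kcal/mol, and the methoxycarbonyl member, -51.6 kcal/mol, about the same. Does the reaction energy go along with the barrier here? Among the four members, in every pair that differs in both, the lower barrier in electronic energy above the separated molecules at ωB97M-V/def2-TZVP//B3LYP-D3(BJ)/def2-SVP in the gas phase goes with the lower reaction energy between the separate, relaxed molecules of the two sides.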